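For the step `C[C:6]([CH3:2])=[CH:10][N-:7][N+:8]#[C:1]c1ccc(Cl)cc1>>C[C:6](=[CH2:2])/[CH:10]=[N:7]\[N:8]=[CH:1]\c1ccc(Cl)cc1`, how high is the barrier at each level of theory, and how far does the number differ from one level to the next?

H2-C1 has to form and H2-C2 has to break. H2 leaves C2, the carbon of a methyl group on C6, and ends on C1, the carbon that carries the chlorophenyl ring. As drawn, from left to right, this step is a [1,6] shift of hydrogen from a methyl group, cis to the dipole on the far carbon of the vinyl group, to the nitrile carbon of an N-vinyl nitrile imine, giving an azine. This shift is one of two rival steps of this nitrile imine, and this calculation does not show it to beat the other, ring closure to a 4H-pyrazole.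

The chain between these two carbons is rewritten in the same step. As drawn, C2-C6 rises to a double bond, C6-C10 drops to a single bond and C10-N7 rises to a double bond. N8-C1 stands as a triple bond on the left of the arrow and as a double bond on the right. The formal charges on N7 and N8 are gone from the product as drawn, and the second methyl group on C6 stays where it is.

The saddle point and the minima on both sides were optimised at B3LYP-D3(BJ)/def2-SVP, and every other level is a single point on those geometries. For the energies, the level is B3LYP-D3(BJ)/def2-SVP in the gas phase, the energies are given in electronic energy and a barrier is counted from the reactant at its lowest located minimum, unless something else is named. Two questions stay open. What does going to each other level do to the barrier? And what number stands at each level?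

Take the shifts level by level, one functional after another. To begin, from B3LYP-D3(BJ)/def2-SVP to B3LYP/6-31G(d)//B3LYP-D3(BJ)/def2-SVP the barrier, counted from the reactant at its lowest located minimum, moves by 0.7 kcal/mol: the two values count as about the same; both barriers are in electronic energy in the gas phase. Next, from B3LYP-D3(BJ)/def2-SVP to M06-2X/6-311+G(d,p)//B3LYP-D3(BJ)/def2-SVP the barrier, counted from the reactant at its lowest located minimum, rises by 2.4 kcal/mol; both barriers are in electronic energy in the gas phase. Then, from B3LYP-D3(BJ)/def2-SVP to PBE0-D3(BJ)/def2-TZVP//B3LYP-D3(BJ)/def2-SVP the barrier, counted from the reactant at its lowest located minimum, moves by 0.6 kcal/mol: the two values count as about the same; both barriers are in electronic energy in the gas phase. Two levels with one functional and two basis sets remain. Of these, from B3LYP-D3(BJ)/def2-SVP to ωB97X-D/6-311+G(d,p)//B3LYP-D3(BJ)/def2-SVP the barrier, counted from the reactant at its lowest located minimum, moves by 0.1 kcal/mol: the two values count as about the same; both barriers are in electronic energy in the gas phase. The other basis set closes the series: from B3LYP-D3(BJ)/def2-SVP to ωB97X-D/def2-SVP//B3LYP-D3(BJ)/def2-SVP the barrier, counted from the reactant at its lowest located minimum, moves by 0.6 kcal/mol: the two values count as about the same; both barriers are in electronic energy in the gas phase.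

With the shifts told, the barriers themselves come in the same order. In the calculation, on the geometries optimised at B3LYP-D3(BJ)/def2-SVP, the saddle point's and those of the minima on both sides, the barrier in electronic energy above the reactant at its lowest located minimum in the gas phase comes to 21.1 kcal/mol at B3LYP-D3(BJ)/def2-SVP, 21.8 kcal/mol at B3LYP/6-31G(d), 23.5 kcal/mol at M06-2X/6-311+G(d,p), 20.5 kcal/mol at PBE0-D3(BJ)/def2-TZVP, 21.2 kcal/mol at ωB97X-D/6-311+G(d,p) and 21.7 kcal/mol at ωB97X-D/def2-SVP.

What energy separates the reactant from the product at these levels? For the optimised structures themselves, the calculation gives a -24.0 kcal/mol reaction energy at B3LYP-D3(BJ)/def2-SVP in the gas phase, in electronic energy, between the reactant and the product, each at its lowest located minimum. The single points start with a -25.4 kcal/mol reaction energy at B3LYP/6-31G(d)//B3LYP-D3(BJ)/def2-SVP in the gas phase, in electronic energy, between the reactant and the product, each at its lowest located minimum. Next stands a -28.2 kcal/mol reaction energy at M06-2X/6-311+G(d,p)//B3LYP-D3(BJ)/def2-SVP in the gas phase, in electronic energy, between the reactant and the product, each at its lowest located minimum. The series continues with a -24.0 kcal/mol reaction energy at PBE0-D3(BJ)/def2-TZVP//B3LYP-D3(BJ)/def2-SVP in the gas phase, in electronic energy, between the reactant and the product, each at its lowest located minimum. The two remaining entries are a -28.9 kcal/mol reaction energy at ωB97X-D/6-311+G(d,p)//B3LYP-D3(BJ)/def2-SVP in the gas phase, in electronic energy, between the reactant and the product, each at its lowest located minimum and a -26.4 kcal/mol reaction energy at ωB97X-D/def2-SVP//B3LYP-D3(BJ)/def2-SVP in the gas phase, in electronic energy, between the reactant and the product, each at its lowest located minimum.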